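Student: When someone quotes "the barrier" for this cycloaddition, which number do they mean?

Tutor: Look at the structures before any number. In `Cl[C:1]#[N+:5][O-:7]` a chlorine sits on C1, and C1, N5 and O7 stand in a row, with a formal positive charge on N5 and a negative one on O7. In `CO[C:4]1=[CH:3]CCCC1=O` the atom C4 carries a methoxy group and is bonded to the ketone carbon, while C3 carries one hydrogen and a ring methylene. C1-C4 forms and O7-C3 forms, which gives `CO[C@@:4]12C(=O)CCC[C@@H:3]1[O:7][N:5]=[C:1]2Cl`; the reacting atoms form a ring of five atoms at the transition state.

The forecaster reasoned that the chlorine should make the three-atom partner more reactive. It reasoned that the methoxy group pushes and the ketone pulls, so that C3 would be the nucleophilic end. The forecaster judged the polar matching only partial, since C1 would attach to C4. It thought that turning C4 into a quaternary ring carbon would cost energy and offset the help from the chlorine. For the reaction energy, the forecaster expected a strong release from trading two pi bonds for two sigma bonds, and it expected lost conjugation to trim that release.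

Now a convention is needed: the level is ωB97M-V/def2-TZVP//B3LYP-D3(BJ)/def2-SVP in the gas phase and the energies are given in electronic energy, unless something else is named; a barrier is counted from the separated molecules. For the climb to the saddle point the calculation gives a barrier in electronic energy above the separated molecules at ωB97M-V/def2-TZVP//B3LYP-D3(BJ)/def2-SVP in the gas phase that comes to 9.7 kcal/mol. On this height, the blind forecast of 13.0 kcal/mol for the barrier in electronic energy above the separated molecules at ωB97M-V/def2-TZVP//B3LYP-D3(BJ)/def2-SVP in the gas phase came out 3.3 kcal/mol too high. The product side lies at a reaction energy of -52.8 kcal/mol in electronic energy between the separate, relaxed molecules of the two sides at ωB97M-V/def2-TZVP//B3LYP-D3(BJ)/def2-SVP in the gas phase. The blind forecast of -41.0 kcal/mol for the reaction energy in electronic energy between the separate, relaxed molecules of the two sides at ωB97M-V/def2-TZVP//B3LYP-D3(BJ)/def2-SVP in the gas phase came out 11.8 kcal/mol too high.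

Next, the starting point of the count. The two partners can form a complex, and from that zero the same saddle point has a barrier in electronic energy above the complex of the two partners at ωB97M-V/def2-TZVP//B3LYP-D3(BJ)/def2-SVP in the gas phase that comes to 16.5 kcal/mol. At the level of the geometry itself, counted from the complex of the two partners the barrier in electronic energy at B3LYP-D3(BJ)/def2-SVP in the gas phase is 8.9 kcal/mol higher than counted from the separated molecules. One caution: in a basis of this size each partner borrows the other's basis functions once the two are close, which lowers the complex and the transition state by a few kcal/mol against the separated molecules (basis-set superposition).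

Finally, the level of theory: on the geometries optimised at B3LYP-D3(BJ)/def2-SVP, the saddle point's and those of the minima on both sides, the barrier in electronic energy above the separated molecules in the gas phase comes to 4.8 kcal/mol at B3LYP-D3(BJ)/def2-SVP, 11.9 kcal/mol at B3LYP/6-31G(d), 9.2 kcal/mol at M06-2X/6-311+G(d,p), 9.5 kcal/mol at ωB97X-D/6-311+G(d,p) and 9.7 kcal/mol at ωB97M-V/def2-TZVP.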